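`COC(=O)[C:3]1=[C:5](C)[O:4][C:2](=[O:6])[C:7]1=[O:10]`

Two bonds have to break: O4-C2 and C2-C7. No bond forms between atoms that were apart. I start from the reactant, `COC(=O)[C:3]1=[C:5](C)[O:4][C:2](=[O:6])[C:7]1=[O:10]`. It is a five-membered ring made of C3, C5, O4, C2 and C7. O4 is its one ring oxygen. C3 and C5 share the ring double bond. C3 carries the methyl ester group. C5 carries a methyl group. C2 and C7 are neighbouring ring carbonyl carbons, with O6 on C2 and O10 on C7.

Now I look at C2. It sits between O4 and C7. Both bonds on my list end on this one atom. Cut both and C2 leaves the ring with O6. That pair is carbon monoxide, `[C-:2]#[O+:6]`. The rest opens into a chain, `COC(=O)[C:3](=[C:7]=[O:10])[C:5](C)=[O:4]`. I go through that chain bond by bond. O4-C5 rises to a double bond, and C5 is now the carbon of an acetyl group. C3-C5 drops to a single bond. C7-C3 rises to a double bond, and C3, C7 and O10 now make up a ketene. C2-O6 rises to a triple bond. The ester group and the methyl group stay as they were drawn. The whole step is settled, then: `COC(=O)[C:3]1=[C:5](C)[O:4][C:2](=[O:6])[C:7]1=[O:10]>>COC(=O)[C:3]([C:5](C)=[O:4])=[C:7]=[O:10].[C-:2]#[O+:6]`. One molecule goes in and two come out.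

That is the bookkeeping. Three things are open. How high is the climb? Where on the path does the transition state lie? Do O4-C2 and C2-C7 change together or one after the other?

I need my terms fixed. The level is B3LYP-D3(BJ)/def2-SVP in the gas phase and the energies are given in electronic energy, unless something else is named; a barrier is counted from the minimum at the reactant end of the path. Also, by bond order is meant the Wiberg bond order in the IAO basis, by charge the IAO charge.

I walk the path from the reactant end. My eyes stay on the two bonds at C2. On the way up I stop at one point. 24% into the stretch of the path in which the bonds change, the electronic energy at B3LYP-D3(BJ)/def2-SVP in the gas phase stands at 20.4 kcal/mol above the minimum at the reactant end of the path; O4-C2 is 1.79 Å long (bond order 0.51), C2-C7 is 1.82 Å long (0.65).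

Next I go to the top of the climb. The height comes out as a 28.0 kcal/mol barrier in electronic energy above the minimum at the reactant end of the path at B3LYP-D3(BJ)/def2-SVP in the gas phase. A second method, on the same structures, gives a 27.5 kcal/mol barrier in electronic energy above the minimum at the reactant end of the path at ωB97M-V/def2-TZVP//B3LYP-D3(BJ)/def2-SVP in the gas phase.

Now I place that top on the path. The transition state comes at 51% of the stretch of the path in which the bonds change. I can also grade its position: judged by how far the bond changes have come, the transition state is late.

My last question is about the two bonds. Is there a pause anywhere between ring and fragments? Along the path the bonds change in one stage. I take each bond in turn. O4-C2 is half changed at 27% of the stretch of the path in which the bonds change, and C2-C7 is half changed at 41% of that stretch.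

I go on toward the product end. I look at C2 once more, the atom leaving with O6, and at what still ties it to O4 and C7. 98% into the stretch of the path in which the bonds change, the electronic energy at B3LYP-D3(BJ)/def2-SVP in the gas phase stands at 23.2 kcal/mol above the minimum at the reactant end of the path; O4-C2 is 2.47 Å long (bond order 0.07), C2-C7 is 2.72 Å long (0.04).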